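`O=[C:8]=[CH:1][CH3:4]`

A: One hydrogen on C4 is exchanged for an amino group; the two reactants agree in everything besides. The hydrogen member is `O=[C:8]=[CH:1][CH3:4]`, the amino member is `N[CH2:4][CH:1]=[C:8]=O`.

B: Where does that group sit relative to the atoms that react?

A: Directly on one of them. C4 is the carbon that gives up H4. In the reactant H4 is bonded to C4, and in the product it is bonded to C8, the carbonyl carbon of the ketene unit. C4-H4 breaks and C8-H4 forms. C1 lies between the two carbons, so at the saddle point the reacting atoms C4, C1, C8 and H4 make a ring of four.

B: And the carbon skeleton?

A: Read off the drawings: C4-C1 rises to a double bond, and C1-C8 drops to a single bond. The products are `C=CC=O` and `N/C=C\C=O`. In the second, nitrogen stands on the new double bond.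

B: Then the open questions. How high is the barrier in each member? Does the hydrogen sit differently between C4 and C8 at the saddle point? Where does each step come out in energy?

A: A convention for the energies is needed: barriers are counted from the reactant as the data set optimised it on its own; unless something else is named they are given in electronic energy, in the gas phase, at B3LYP-D3/TZVP.

A: The energies are the RGD1 data set's own, at B3LYP-D3/TZVP; the set assigned each saddle point to its reaction with a trained classifier and reports no path followed from any of them at a DFT level; bond orders and charges are ours, at B3LYP-D3(BJ)/def2-SVP on the data set's geometries.

B: Now the barriers.

A: The calculation gives one clause for both: going from the hydrogen member to the amino member lowers the barrier in electronic energy at B3LYP-D3/TZVP in the gas phase (above the reactant as the data set optimised it on its own) by 28.5 kcal/mol, from 74.1 kcal/mol to 45.6 kcal/mol.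

B: The amino group stands on C4. The bond to ask about next is C4-H4, then its counterpart C8-H4. What do you mean by bond order here?

A: For the definition, bond orders are Wiberg bond orders in the IAO basis, at B3LYP-D3(BJ)/def2-SVP on the data set's geometries.

B: How far has each of the two bonds changed at the saddle point, and how evenly?

A: By the calculation, the two members are about the same in the mean share of their change in bond order that the two forming and breaking bonds have made, the share of its change in bond order that C8-H4 has made, the share of its change in bond order that C4-H4 has made and the synchronicity, all at the transition state.

B: And the position of the saddle point between the two sides?

A: According to the calculation, the transition state is central in both members.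

B: That leaves the product side. What is the reaction energy in each member?

A: The calculation finds that the reaction energy in electronic energy at B3LYP-D3/TZVP in the gas phase (between the molecules of the two sides, each as the data set optimised it on its own) for the amino member, -19.7 kcal/mol, is lower than that for the hydrogen member, 0.4 kcal/mol.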